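Bonds to keep straight in `CN1[CH2:5][CH:6]=[C:1](c2ccc([N+](=O)[O-])cc2)[CH2:8]1>>Cn1[cH:5][cH:6][c:1](-c2ccc([N+](=O)[O-])cc2)[cH:8]1.[H][H]`: H5-H8 has to be made, and H5-C5 and C8-H8 have to be broken.

The step drawn here, read from left to right, is a loss of dihydrogen from a five-membered ring (a 1,4-elimination across the ring).

Now the left side, atom by atom. The reactant is a dihydropyrrole: a five-membered ring of one nitrogen and four carbons, with one carbon-carbon double bond, drawn between C6 and C1. Going round the ring from the nitrogen, I meet C5, C6, C1 and C8, and C8 closes back onto the nitrogen. The nitrogen carries a methyl group, so it has three bonds to carbon and no hydrogen. C5 and C8 are the two methylene carbons, each bonded to the ring nitrogen, each with two hydrogens as drawn. One hydrogen of each pair is named here after its carbon, H5 on C5 and H8 on C8, and those are the two that leave. C6 bears one hydrogen. C1 bears no hydrogen; it carries the aryl group, a benzene ring with a nitro group para to the bond to C1.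

What sits at the two carbons that lose hydrogen? Both have the ring nitrogen as a neighbour. Their other neighbours differ: C5 is joined to C6, which carries a hydrogen, and C8 is joined to C1, which carries the aryl group. So the aryl-bearing carbon C1 is next to C8 and two bonds away from C5.

The right side. H5 and H8 leave as dihydrogen, and H5-H8 is the one bond that forms, while two bonds break. C5 and C8 each keep one hydrogen. The organic product is a pyrrole, still a five-membered ring, with the methyl group on the nitrogen and the aryl group on C1. The bonding inside the ring rearranges in the same step: C5-C6 rises to a double bond, C1-C8 rises to a double bond, and C6-C1 drops to a single bond. The three bonds to watch along the path are H5-H8, H5-C5 and C8-H8.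

Counted from the minimum at the reactant end of the path, the energies are electronic, at B3LYP-D3(BJ)/def2-SVP in the gas phase; how far a bond has come is measured by the share made of its change in Wiberg bond order from end to end of the path.

The barrier comes to 45.4 kcal/mol, the reaction energy to +1.9 kcal/mol.

At the saddle point H5-H8 measures 1.12 Å (bond order 0.39), H5-C5 measures 1.51 Å (bond order 0.47) and C8-H8 measures 1.48 Å (bond order 0.49).

The 128 steps of its class, computed alike, have a median of 47% for how far the three forming and breaking bonds have come at the saddle point, and eight of ten lie between 45% and 55%; here it is 45% on the mean: this step lies at the lower edge of that span.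

Up to a reaction energy of +10.1 kcal/mol, their median, these steps make up the less uphill half, with saddle points at a median of 45%; the other half at 48%: in this class the bonds have come less far at the saddle points of the less uphill steps; this step is of the less uphill half.

Beside two other classes computed alike, from the most downhill on, each with its median reaction energy and the median of how far the bonds have come at its saddle points: 165 steps of the kind a Curtius rearrangement: -47.7 kcal/mol, 35%; 209 steps of the kind a four-electron ring opening of a 2H-oxete: -27.6 kcal/mol, 48%; this step's own class, 128 steps: +10.1 kcal/mol, 47%. At the more reliable ωB97M-V/def2-TZVP the median reaction energy for the Curtius rearrangement would be about -56 kcal/mol in place of -47.7 kcal/mol.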